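Start with what you can read off the drawing, `[cH:9]1[cH:11][n:7][n:6][cH:8][n:3]1.CCC[CH:10]=[CH2:4]>>CCC[C@@H:10]1[C@@H:8]2[N:6]=[N:7][C@@H:11]([CH:9]=[N:3]2)[CH2:4]1`. The six-membered ring holds three nitrogens. C8 sits between N3 and N6, C11 sits between N7 and C9, and each of these two ring carbons carries one hydrogen. On the alkene, C10 bears a propyl group and C4 is a bare methylene end. What must happen? C11-C4 forms and C8-C10 forms, so C4 and C10 become a two-carbon bridge across the ring. In the product N6 and N7 share a double bond, as do C9 and N3, while C4-C10 has dropped from a double to a single bond. The step drawn here, read from left to right, is a Diels-Alder reaction of an azine with an alkene.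

How hard should that be? The forecaster reasoned that the ring was only modestly electron-poor. It thought the hydrogens on the ring would add nothing to what the three nitrogens did. The alkene was expected to be a plain partner, with the propyl group helping little. The forecaster concluded that the step would be a demanding one. And the energy of the whole step? The forecaster reasoned that two strong sigma bonds would replace two pi bonds. It expected the loss of the ring's pi system to cost energy, and it thought the bicyclic azo framework would eat into the gain. It concluded that the step would still run downhill.

How high is the climb, then? What follows is electronic energy at ωB97M-V/def2-TZVP on geometries from B3LYP-D3(BJ)/def2-SVP in the gas phase wherever nothing else is named, with each barrier counted from the separated molecules. For the saddle point you get a 19.2 kcal/mol barrier in electronic energy above the separated molecules at ωB97M-V/def2-TZVP//B3LYP-D3(BJ)/def2-SVP in the gas phase. The blind forecast of 27.0 kcal/mol for the barrier in electronic energy above the separated molecules at ωB97M-V/def2-TZVP//B3LYP-D3(BJ)/def2-SVP in the gas phase was 7.8 kcal/mol too high.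

Where else can the count begin? With the two partners already lying together. Ask the same question from there and you get a 23.1 kcal/mol barrier in electronic energy above the complex of the two partners at ωB97M-V/def2-TZVP//B3LYP-D3(BJ)/def2-SVP in the gas phase. The same comparison of starting points exists at the level of the geometries. Counted from the complex of the two partners the barrier in electronic energy at B3LYP-D3(BJ)/def2-SVP in the gas phase is 5.3 kcal/mol higher than counted from the separated molecules. Keep basis-set superposition in mind: with a double-zeta basis, partners that sit close use each other's basis functions, so the complex and the saddle point both come out a few kcal/mol too low relative to the separated molecules.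

Now turn to the method. Keeping the structures of the saddle point and of the minima on both sides as B3LYP-D3(BJ)/def2-SVP gave them, the barrier in electronic energy above the separated molecules in the gas phase is 15.7 kcal/mol at B3LYP-D3(BJ)/def2-SVP, 19.0 kcal/mol at B3LYP-D3(BJ)/def2-TZVP, 14.4 kcal/mol at PBE0-D3(BJ)/def2-TZVP, 18.3 kcal/mol at ωB97X-D/def2-SVP and 19.2 kcal/mol at ωB97M-V/def2-TZVP. Each change can also be read as a shift. In electronic energy in the gas phase, the change from B3LYP-D3(BJ)/def2-SVP to B3LYP-D3(BJ)/def2-TZVP//B3LYP-D3(BJ)/def2-SVP raises the barrier, counted from the separated molecules, by 3.4 kcal/mol. Next, in electronic energy in the gas phase, the change from B3LYP-D3(BJ)/def2-SVP to ωB97X-D/def2-SVP//B3LYP-D3(BJ)/def2-SVP raises the barrier, counted from the separated molecules, by 2.7 kcal/mol. Then, in electronic energy in the gas phase, the change from B3LYP-D3(BJ)/def2-SVP to PBE0-D3(BJ)/def2-TZVP//B3LYP-D3(BJ)/def2-SVP lowers the barrier, counted from the separated molecules, by 1.2 kcal/mol.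

Last comes the surrounding medium. Going from the gas phase to a conductor-like polarizable continuum model of acetonitrile at B3LYP-D3(BJ)/def2-SVP, in electronic energy, moves the barrier, counted from the separated molecules, by 0.2 kcal/mol, which counts as about the same, and going from the gas phase to a conductor-like polarizable continuum model of toluene at B3LYP-D3(BJ)/def2-SVP, in electronic energy, moves the barrier, counted from the separated molecules, by 0.1 kcal/mol, which counts as about the same. Going from the gas phase to the SMD (solvation model based on density) continuum model of acetonitrile at B3LYP-D3(BJ)/def2-SVP, in electronic energy, moves the barrier, counted from the separated molecules, by 0.7 kcal/mol, which counts as about the same, while going from the gas phase to the SMD (solvation model based on density) continuum model of toluene at B3LYP-D3(BJ)/def2-SVP, in electronic energy, raises the barrier, counted from the separated molecules, by 1.6 kcal/mol.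

Where does the step lead? The calculation arrives at a reaction energy in electronic energy between the separate, relaxed molecules of the two sides at ωB97M-V/def2-TZVP//B3LYP-D3(BJ)/def2-SVP in the gas phase that comes to -20.0 kcal/mol. As for the whole step, the blind forecast of -14.0 kcal/mol for the reaction energy in electronic energy between the separate, relaxed molecules of the two sides at ωB97M-V/def2-TZVP//B3LYP-D3(BJ)/def2-SVP in the gas phase was 6.0 kcal/mol too high. Along the path itself you find a reaction energy in electronic energy between the minima at the two ends of the path at ωB97M-V/def2-TZVP//B3LYP-D3(BJ)/def2-SVP in the gas phase that comes to -16.0 kcal/mol. Beside it stands a reaction energy in electronic energy between the minima at the two ends of the path at B3LYP-D3(BJ)/def2-SVP in the gas phase that comes to -11.1 kcal/mol.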